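Start with what is drawn: `COC(=O)[C:5](C)=[N+:9]=[N-:2].C[C:7]#[C:1]C=O>>COC(=O)[C@@:5]1(C)[N:9]=[N:2][C:1](C=O)=[C:7]1C`. C5 carries a methyl group and the ester group and is bonded to N9, the middle nitrogen of the diazo unit, with N2 at its end. C1 carries the aldehyde group, C7 a methyl group, and the two are joined by a triple bond. Two bonds form, C5-C7 and N2-C1, so a five-membered ring closes in the product, with C5 as its one saturated atom. C5-N9 drops to a single bond, and the triple bond C7-C1 ends as a double bond. As drawn, from left to right, this step is a 1,3-dipolar cycloaddition of a diazo compound to an alkyne.

At the saddle point the reacting atoms form a ring of five atoms. That saddle point and the minima on both sides were optimised at B3LYP-D3(BJ)/def2-SVP; every other level is a single point on those geometries. What has to be known about this one step? How high is its barrier at that level, and how far does the number differ at the others? Energies are given in electronic energy at B3LYP-D3(BJ)/def2-SVP in the gas phase and a barrier is counted from the separated molecules, unless something else is named.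

The shifts come ahead of the values. With the basis set kept, set against B3LYP-D3(BJ)/def2-SVP, B3LYP/def2-SVP//B3LYP-D3(BJ)/def2-SVP raises the barrier, counted from the separated molecules, by 8.8 kcal/mol; both barriers are in electronic energy in the gas phase. With the basis set changed, set against B3LYP-D3(BJ)/def2-SVP, B3LYP-D3(BJ)/6-31G(d)//B3LYP-D3(BJ)/def2-SVP lowers the barrier, counted from the separated molecules, by 1.2 kcal/mol; both barriers are in electronic energy in the gas phase. On that same basis set with another functional, set against B3LYP-D3(BJ)/def2-SVP, M06-2X/6-31G(d)//B3LYP-D3(BJ)/def2-SVP raises the barrier, counted from the separated molecules, by 2.3 kcal/mol; both barriers are in electronic energy in the gas phase. With that functional on a further basis set, set against B3LYP-D3(BJ)/def2-SVP, M06-2X/def2-TZVP//B3LYP-D3(BJ)/def2-SVP raises the barrier, counted from the separated molecules, by 5.6 kcal/mol; both barriers are in electronic energy in the gas phase. With a third functional and its own basis set, set against B3LYP-D3(BJ)/def2-SVP, ωB97X-D/6-311+G(d,p)//B3LYP-D3(BJ)/def2-SVP raises the barrier, counted from the separated molecules, by 3.9 kcal/mol; both barriers are in electronic energy in the gas phase.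

And the barriers themselves? With the saddle point and the minima on both sides kept as optimised at B3LYP-D3(BJ)/def2-SVP, the barrier in electronic energy above the separated molecules in the gas phase comes to 11.5 kcal/mol at B3LYP-D3(BJ)/def2-SVP, 20.3 kcal/mol at B3LYP/def2-SVP, 10.3 kcal/mol at B3LYP-D3(BJ)/6-31G(d), 13.8 kcal/mol at M06-2X/6-31G(d), 17.1 kcal/mol at M06-2X/def2-TZVP and 15.4 kcal/mol at ωB97X-D/6-311+G(d,p).

What remains is the energy between the two ends of the step, and a sceptic asks for it level by level too. The calculation gives a reaction energy of -48.2 kcal/mol at B3LYP-D3(BJ)/def2-SVP in the gas phase, in electronic energy, between the separate, relaxed molecules of the two sides. With the basis set kept, the figure is a reaction energy of -39.4 kcal/mol at B3LYP/def2-SVP//B3LYP-D3(BJ)/def2-SVP in the gas phase, in electronic energy, between the separate, relaxed molecules of the two sides. The change of basis set brings a reaction energy of -50.9 kcal/mol at B3LYP-D3(BJ)/6-31G(d)//B3LYP-D3(BJ)/def2-SVP in the gas phase, in electronic energy, between the separate, relaxed molecules of the two sides. Another functional on that basis set brings a reaction energy of -53.5 kcal/mol at M06-2X/6-31G(d)//B3LYP-D3(BJ)/def2-SVP in the gas phase, in electronic energy, between the separate, relaxed molecules of the two sides. Then come a reaction energy of -45.1 kcal/mol at M06-2X/def2-TZVP//B3LYP-D3(BJ)/def2-SVP in the gas phase, in electronic energy, between the separate, relaxed molecules of the two sides and a reaction energy of -50.8 kcal/mol at ωB97X-D/6-311+G(d,p)//B3LYP-D3(BJ)/def2-SVP in the gas phase, in electronic energy, between the separate, relaxed molecules of the two sides.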